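How far does the barrier of this step move between two kinds of calculation, and what do I allow for on a next step of its class?

Begin with the groups on the drawn structures, `CCC=[C:7]=[O:8].O=[C:3]=[CH:9]Cl>>CC/C=[C:7]1\[O:8][C:3](=O)[C@H:9]1Cl`: an ethyl group stands on the carbon next to C7, and a chlorine stands on C9.

As drawn, from left to right, this step is a [2+2] cycloaddition of two ketenes to a 4-alkylidene beta-lactone (the diketene type).

Take the left-hand molecule. Its chain runs from a methyl group through a methylene to a carbon bearing one hydrogen, and that carbon is double-bonded to C7. C7 is also double-bonded to O8, so it has two double bonds and bears no hydrogen. O8 is the terminal atom of the chain. In the right-hand molecule, an unlabelled oxygen is double-bonded to C3, and C3 is double-bonded to C9. C9 bears the chlorine and one hydrogen, while C3 bears no hydrogen.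

Four atoms change their bonds: C7 and O8 from one molecule, C3 and C9 from the other. Two bonds form, C9-C7 and C3-O8, and each joins one molecule to the other. C9-C3 drops to a single bond. C7-O8 drops to a single bond. The double bond between C7 and the carbon carrying the ethyl group stays as drawn, and so does the double bond from C3 to its unlabelled oxygen.

The product has a new four-membered ring of C7, O8, C3 and C9. C7 keeps its double bond outside the ring, C3 keeps its carbonyl oxygen, and C9, bearing the chlorine and one hydrogen, is a stereocentre as drawn.

The geometries come from B3LYP-D3(BJ)/def2-SVP; the barriers, electronic energies in the gas phase, count from the separated molecules. Between B3LYP/def2-SVP and B3LYP-D3(BJ)/def2-SVP this step's barrier moves by -5.0 kcal/mol: from 20.9 kcal/mol to 15.9 kcal/mol. Eight of ten of the 266 steps of its class computed alike show a move between -7.6 kcal/mol and -4.8 kcal/mol, with a median of -6.1 kcal/mol: this step lies inside that span. What to allow for on a next step of this class computed alike: 1.5 kcal/mol around the barrier at B3LYP/def2-SVP with the class's median added, as in eight of ten or more of these steps. On this step itself 20.9 kcal/mol with the median added gives 14.8 kcal/mol, 1.1 kcal/mol from the 15.9 kcal/mol at B3LYP-D3(BJ)/def2-SVP: within that allowance.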